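How does this diazo ester become a ring, and what does the path look like on the way there?

Let us go slowly and start with the drawing: `COC(=O)[C:9](/[CH:5]=[CH:2]/N(C)C(C)=O)=[N+:3]=[N-:1]>>COC(=O)[C:9]1=[CH:5][C@@H:2](N(C)C(C)=O)[N:1]=[N:3]1`. On the left, C9 carries the ester group and the diazo unit, in which N3 is the inner nitrogen with the formal positive charge and N1 the outer nitrogen with the formal negative charge. C9 is also bonded to C5, a carbon with one hydrogen, and C5 is double-bonded to C2, another carbon with one hydrogen. C2 carries the amide nitrogen, which in turn bears a methyl group and an acetyl group. So the chain runs N1, N3, C9, C5, C2, and its two ends are the atoms that meet.

As drawn, from left to right, this step is a 1,5-electrocyclisation of a vinyldiazo compound to a 3H-pyrazole.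

On the right, the drawn product holds a ring of five atoms and no formal charges. C2-N1 is the new bond. C5-C9 rises to a double bond, and C2-C5 and C9-N3 each drop to a single bond. The ester group stays on C9 and the amide nitrogen stays on C2.

Before we follow the path, two conventions. For everything below, the bond orders are of Wiberg's kind, in the IAO basis. Likewise, energies are given in electronic energy at B3LYP-D3(BJ)/def2-SVP in the gas phase, unless something else is named, and a barrier is counted from the minimum at the reactant end of the path.

Does the path pass through an intermediate on the way to the ring, or does it run straight through? The path runs in one stage.

Look at C2 and N1, the ends of the chain: in the calculation, at 2% of the stretch of the path in which the bonds change the electronic energy at B3LYP-D3(BJ)/def2-SVP in the gas phase is 19.1 kcal/mol above the minimum at the reactant end of the path, with C2-N1 at 2.61 Å (bond order 0.10).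

Where on that stretch does the transition state lie? The transition state comes at 47% of the stretch of the path in which the bonds change. And how should we grade that position? Judged by how far the bond changes have come, the transition state is central.

How high does the saddle point stand? The climb in the calculation comes out as a 27.9 kcal/mol barrier in electronic energy above the minimum at the reactant end of the path at B3LYP-D3(BJ)/def2-SVP in the gas phase. Beside it stands a 27.7 kcal/mol barrier in electronic energy above the minimum at the reactant end of the path at ωB97M-V/def2-TZVP//B3LYP-D3(BJ)/def2-SVP in the gas phase.

Where does the new bond C2-N1 stand in its own change? C2-N1 reaches half of its change at 53% of the stretch of the path in which the bonds change.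

Now stay with C2-N1: along the computed path, at 77% of the stretch of the path in which the bonds change the electronic energy at B3LYP-D3(BJ)/def2-SVP in the gas phase is 22.7 kcal/mol above the minimum at the reactant end of the path, with C2-N1 at 1.80 Å (bond order 0.74).

The point at 77% of that stretch is not the path's end: its energy stands 13.1 kcal/mol above the minimum at the product end of the path. The calculation finds a reaction energy in electronic energy between the minima at the two ends of the path at B3LYP-D3(BJ)/def2-SVP in the gas phase that comes to 9.6 kcal/mol. With the geometries unchanged, a better level, ωB97M-V/def2-TZVP, gives this step a reaction energy of -0.2 kcal/mol.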